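We start with what the forecaster saw on the board, two structures and an arrow: `[CH2:5]=[N+:8]=[N-:9].CC(=O)c1ccc([C:2]#[CH:4])cc1>>CC(=O)c1ccc([C:2]2=[CH:4][N:9]=[N:8][CH2:5]2)cc1`. The forecaster reasoned that a ring closure in which nothing breaks should run strongly downhill. It reasoned that the transition state should then stand early on the path.

Let us give the step its name and put labels on the partners, and then we can follow that thought further. The step drawn here, read from left to right, is a 1,3-dipolar cycloaddition of a diazo compound to an alkyne. Partner A is `[CH2:5]=[N+:8]=[N-:9]`, which bears C5, N8 and N9, and partner B is `[CH:4]#[C:2]c1ccc(C(C)=O)cc1`, which bears C2 and C4.

Let us read the drawing slowly. C5 is the methylene carbon at one end of the three-atom chain, N8 is the middle atom and N9 is the terminal nitrogen. On partner B, C2 is the internal alkyne carbon and carries the benzene ring, which bears an acetyl group para to the alkyne. C4 is the terminal alkyne carbon with its one hydrogen. Two bonds form, C5-C2 and N9-C4. The ring that closes in the product has five atoms: C2, C4, N9, N8 and C5. C5-N8 drops to a single bond, and C2-C4 drops from a triple to a double bond.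

Now we return to the forecast. The forecaster pictured C5 as the nucleophilic, electron-rich end of partner A. It reasoned that C5-C2 should therefore run ahead of N9-C4 and be the shorter of the two at the transition state. It expected both contacts to be stretched, with N9-C4 the longer one. The forecaster thought that the acetyl group would pull electron density out of the alkyne through the benzene ring. It reasoned that this pull would lower the empty orbital of the alkyne. The forecaster assumed that partner A would act as donor and partner B as acceptor, and it concluded that the barrier should come out below that of an unactivated alkyne.

We clear a side of the board and turn to the calculation. What kind of path do we have? The path has a single stage, and its saddle point carries a single imaginary frequency of 478i cm-1.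

Let us draw in the two contacts one at a time. The optimised structure has C5-C2 measuring 2.26 Å at the transition state. The forecast of 2.25 Å for C5-C2 proved 0.01 Å too short, which counts as a hit. The other contact shows N9-C4 measuring 2.26 Å. The forecast of 2.45 Å for N9-C4 proved 0.19 Å too long. For scale, we write beside them C5-C2 measuring 1.50 Å at the product end of the path and N9-C4 measuring 1.42 Å.

Distances alone leave us wanting a second measure, so we bring in bond orders and charges, and the charges are IAO charges and the bond orders are of Wiberg's kind, in the IAO basis, at B3LYP-D3(BJ)/def2-SVP. The two new contacts stand at C5-C2 with a bond order of 0.30 at the transition state and N9-C4 with a bond order of 0.29. Within the partners we note C5-N8 with a bond order of 1.34, C2-C4 with a bond order of 2.51 and N8-N9 with a bond order of 2.29. C5-C2 stands at 29% of its change in bond order, and N9-C4 stands at 25% of its change in bond order. On average the two forming bonds stand at 27% of their change in bond order.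

Where, then, does the saddle point stand on the path? The blind forecast that the transition state would be early holds: this is an early transition state.

We can stay with the two contacts a moment longer. C5-C2 and N9-C4 are about equally far along at the transition state. The motion across the saddle point deserves a line as well. C5-C2 makes up 64% of the stretching of the two forming bonds in the imaginary mode, and N9-C4 makes up 36% of the stretching of the two forming bonds in the imaginary mode.

Next comes the charge, partner by partner. Partner A has given up 0.12 e of charge at the transition state, and partner B has taken up 0.12 e of charge at the transition state. At the atoms of the chain we note C5 with a charge of -0.42 e at the reactant end of the path and C5 with a charge of -0.28 e at the transition state. Beside these we write N9 with a charge of -0.15 e at the reactant end of the path and N9 with a charge of -0.08 e at the transition state.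

The orbitals go on the board now. We put down the HOMO of partner A at -6.1 eV at B3LYP-D3(BJ)/def2-SVP and the LUMO of partner B at -2.1 eV at B3LYP-D3(BJ)/def2-SVP. The gap from the HOMO of partner A to the LUMO of partner B at B3LYP-D3(BJ)/def2-SVP, 4.0 eV, is smaller than the gap from the HOMO of partner B to the LUMO of partner A at B3LYP-D3(BJ)/def2-SVP, 5.5 eV.

That leaves the energies, the last column on our board. Energies are given in enthalpy at ωB97M-V/def2-TZVP//B3LYP-D3(BJ)/def2-SVP in the gas phase and a barrier is counted from the separated molecules, unless something else is named. For the whole step the calculation gives a -52.5 kcal/mol reaction energy between the separate, relaxed molecules of the two sides, in enthalpy at ωB97M-V/def2-TZVP//B3LYP-D3(BJ)/def2-SVP in the gas phase. The climb to the saddle point comes out as a barrier of 17.8 kcal/mol above the separated molecules, in enthalpy at ωB97M-V/def2-TZVP//B3LYP-D3(BJ)/def2-SVP in the gas phase. The blind forecast of 14.0 kcal/mol for the barrier in enthalpy above the separated molecules at ωB97M-V/def2-TZVP//B3LYP-D3(BJ)/def2-SVP in the gas phase proved 3.8 kcal/mol too low.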